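`CCC[C:7]([CH:6]=[CH2:4])=[CH2:1].N#C/[CH:5]=[CH:9]/Cl`

You asked: when the group on C7 of the diene changes from member to member, what changes along with the barrier?

Of all we can read at the transition state, which quantity differs from one member to the next alongside the barrier?

Start with what all ten members share, and take the propyl member as our drawing: `CCC[C:7]([CH:6]=[CH2:4])=[CH2:1].N#C/[CH:5]=[CH:9]/Cl>>CCC[C:7]1=[CH:6][CH2:4][C@H:9](Cl)[C@@H:5](C#N)[CH2:1]1`. The diene `[CH2:4]=[CH:6][C:7](=[CH2:1])CCC` meets `N#C/[CH:5]=[CH:9]/Cl`, whose C5 bears the cyano group and whose C9 bears the chlorine. Two bonds form, C4-C9 and C1-C5, and nothing breaks. The reacting atoms make a ring of six atoms. In the same step, C4-C6 drops to a single bond, C7-C1 drops to a single bond, C9-C5 drops to a single bond and C6-C7 rises to a double bond.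

One thing differs: the group on C7. That carbon stands inside the diene. It is bonded directly to C1 and to C6, and C4 is reached through C6. So the varied group sits on a reacting atom in every member.

Sort the members by the atom that the group puts on C7. Carbon is that atom in five of them: the open chains methyl, ethyl and propyl, the cyclopropyl ring in `[CH2:4]=[CH:6][C:7](=[CH2:1])C1CC1` and the trifluoromethyl group. Oxygen is that atom in the methoxy and acetoxy members, `[CH2:4]=[CH:6][C:7](=[CH2:1])OC` and `[CH2:4]=[CH:6][C:7](=[CH2:1])OC(C)=O`. A halogen stands directly on C7 in the fluoro and bromo members, and sulfur does in the methylsulfonyl member, `C=CC(=C)S(C)(=O)=O`.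

Three questions are open, then. How high is each barrier? What charge does C1, the diene end bonded to C7, carry at the transition state? And what distances do the two new bonds show there?

Barriers come first. Barriers are counted from the separated molecules; unless something else is named they are given in electronic energy, in the gas phase, at ωB97M-V/def2-TZVP//B3LYP-D3(BJ)/def2-SVP. Each member's transition state is the endo one; the exo paths are not compared here. Set a carbon chain beside a halogen: the barrier in electronic energy above the separated molecules at ωB97M-V/def2-TZVP//B3LYP-D3(BJ)/def2-SVP in the gas phase for the propyl member, 18.9 kcal/mol, is lower than that for the bromo member, 21.4 kcal/mol. Now the other halogen goes beside another chain: the barrier in electronic energy above the separated molecules at ωB97M-V/def2-TZVP//B3LYP-D3(BJ)/def2-SVP in the gas phase for the fluoro member, 22.2 kcal/mol, is higher than that for the ethyl member, 19.4 kcal/mol. Sulfur on C7 meets oxygen in the next pair, where the barrier in electronic energy above the separated molecules at ωB97M-V/def2-TZVP//B3LYP-D3(BJ)/def2-SVP in the gas phase for the acetoxy member, 20.5 kcal/mol, is higher than that for the methylsulfonyl member, 19.3 kcal/mol. The remaining oxygen member stands beside the three-membered ring: the barrier in electronic energy above the separated molecules at ωB97M-V/def2-TZVP//B3LYP-D3(BJ)/def2-SVP in the gas phase for the methoxy member, 21.3 kcal/mol, is higher than that for the cyclopropyl member, 19.1 kcal/mol. That leaves two groups bound through carbon, and the barrier in electronic energy above the separated molecules at ωB97M-V/def2-TZVP//B3LYP-D3(BJ)/def2-SVP in the gas phase for the trifluoromethyl member, 20.3 kcal/mol, and that for the methyl member, 20.0 kcal/mol, are about the same.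

Now one quantity at a time, beginning with the charge on C1. The charges are IAO charges and the bond orders are of Wiberg's kind, in the IAO basis, at B3LYP-D3(BJ)/def2-SVP. Oxygen on C7 comes with a charge of -0.32 e on C1 at the transition state of the methoxy member and a charge of -0.27 e on C1 at the transition state of the acetoxy member. The halogen pair shows a charge of -0.29 e on C1 at the transition state of the fluoro member and a charge of -0.25 e on C1 at the transition state of the bromo member. Across the open chains the calculation has a charge of -0.25 e on C1 at the transition state of the methyl member, a charge of -0.25 e on C1 at the transition state of the ethyl member and a charge of -0.25 e on C1 at the transition state of the propyl member. The two remaining carbon groups and the sulfur group bring a charge of -0.25 e on C1 at the transition state of the cyclopropyl member, a charge of -0.23 e on C1 at the transition state of the trifluoromethyl member and a charge of -0.23 e on C1 at the transition state of the methylsulfonyl member. At the other diene end, the oxygen pair shows a charge of -0.25 e on C4 at the transition state of the methoxy member and a charge of -0.24 e on C4 at the transition state of the acetoxy member.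

Next, how far has the reaction come at the saddle point? The transition state is early in all ten members. What are the two forming distances in each member? The oxygen pair has C4-C9 at 2.18 Å and C1-C5 at 2.28 Å at the transition state of the methoxy member, and also C4-C9 at 2.22 Å and C1-C5 at 2.30 Å at the transition state of the acetoxy member. The halogen pair has C4-C9 at 2.21 Å and C1-C5 at 2.29 Å at the transition state of the fluoro member, and also C4-C9 at 2.23 Å and C1-C5 at 2.28 Å at the transition state of the bromo member. For the open chains the optimised structures have C4-C9 at 2.20 Å and C1-C5 at 2.32 Å at the transition state of the methyl member, C4-C9 at 2.20 Å and C1-C5 at 2.31 Å at the transition state of the ethyl member and C4-C9 at 2.20 Å and C1-C5 at 2.30 Å at the transition state of the propyl member. The remaining three groups give C4-C9 at 2.22 Å and C1-C5 at 2.29 Å at the transition state of the cyclopropyl member, C4-C9 at 2.24 Å and C1-C5 at 2.28 Å at the transition state of the trifluoromethyl member and C4-C9 at 2.23 Å and C1-C5 at 2.30 Å at the transition state of the methylsulfonyl member.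

How do the two new bonds stand against each other in progress? At the transition state of the methoxy member, C4-C9 and C1-C5 are about equally far along. Likewise, C4-C9 and C1-C5 are about equally far along at the transition state of the trifluoromethyl member.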